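How high is the barrier when a ruthenium methylidene closes onto the alkene it already holds? The start, a ruthenium methylidene alkene complex, and the end, a ruthenacyclobutane, appear together here: `[Ru:4]<-1([Cl])(=[CH2:3])([Cl])(<-[C]2N(c3c(C)cc(C)cc3C)C=CN2c2c(C)cc(cc2C)C)<-[CH:1](=[CH2:2]1)Cc1c(OCC=C)ccc(c1)NC(C1CC1)=O>>[Ru:4]1(<-[C]2N(C=CN2c2c(cc(cc2C)C)C)c2c(cc(C)cc2C)C)([Cl])([CH2:3][CH2:2][C@H:1]1Cc1cc(NC(=O)C2CC2)ccc1OCC=C)[Cl]`. The step is the closure of a four-membered ring from a ruthenium carbene and a bound alkene. As drawn, C3-C2 forms; the side-on hold of the alkene gives way to a bond from C1 to Ru4. The ligands on Ru4 at the start include a dimesityl imidazolylidene carbene and two chloride ligands. The methylidene carbon is C3, and the alkene joins C1, which carries a benzyl group, to the unsubstituted C2. The arene of that benzyl group bears an allyloxy group and a cyclopropanecarboxamide group. At the end, the new ring holds Ru4, C3, C2 and C1.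

The forecaster had the drawing, the kind of step, the method and a note on the starting form, and no number. The forecaster took the union of C3 with the unsubstituted C2 as the least hindered pairing available, with the benzyl-bearing C1 swinging in to become an alpha carbon on the metal. The strongly donating dimesityl carbene, opposite the forming ring, pushed electron density to the metal and favoured the formal oxidation of ring closure, which made the step look easy, and the chlorides needed only modest reorganisation if they stayed trans. The electrophilic carbene carbon and the bound alkene already lay near each other, so the forecaster pictured mostly a rotation and tightening. The benzyl group added some contact with a mesityl ring and the chlorides, which lifted the barrier a little above that of the parent ethylene case. The product gained a carbon-carbon sigma bond but lost the metal-carbon double bond and the alkene pi bond and took on ring strain, so the forecaster settled on a mildly downhill step. An early-to-middle saddle point on such a path placed the distance between C3 and C2 well short of nonbonded contact yet still far from its final value.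

The source of both energies and geometries is a neural network potential named OrbMol v2; OrbMol v2 was fitted to ωB97M-V/def2-TZVPD, and a small network taught at this level on like steps corrected energies and geometries alike. All three points were computed with paired spins, as a singlet. Zero-point energy is left out of the electronic energies. Gas-phase electronic energy is meant, counted from the starting form. The closure faces a barrier that comes to 1.0 kcal/mol. A single starting conformer lies behind the barrier. The guess for the barrier, 5.5 kcal/mol, lay 4.5 kcal/mol too high. The second minimum sits 9.0 kcal/mol below the first; on end minus start the forecaster gave -2.0 kcal/mol, which is 7.0 kcal/mol too high. The calculation gives 10.0 kcal/mol for the reverse step. One barrier of the step, forward or back, lies near the method's error. At the transition state C3-C2 is 2.19 Å, at the end 1.56 Å; the guess for C3-C2 at the saddle, 2.12 Å, turned out 0.07 Å too short. C1-C2 is 1.36 Å at the start, 1.40 Å at the saddle and 1.61 Å at the end. Ru4-C1 is 2.15 Å at the saddle point and 1.93 Å at the end, and Ru4-C2 goes from 2.31 Å at the saddle point to 2.20 Å at the end. At the start Ru4-C3 is 1.80 Å, at the saddle point 1.82 Å, at the end 1.95 Å. The angle C3-Ru4-C1 moves from 107° through 97° at the saddle to 89°. At the end C2 touches Ru4, though no bond is drawn.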